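Start with the reaction as drawn, `CC(=O)/[CH:6]=[N+:5](/C)[O-:1].CS(=O)(=O)[C:2](C)=[CH2:7]>>CC(=O)[C@@H:6]1[N:5](C)[O:1][C@:2](C)(S(C)(=O)=O)[CH2:7]1`, and go through what sits on the labelled atoms. On the left, C6 bears an acetyl group and one hydrogen, and a double bond joins it to N5. N5 carries a methyl group and O1, with a formal positive charge on N5 and a formal negative charge on O1. On the right, C2 bears two groups, a methyl and a methylsulfonyl, and a double bond joins it to C7, a methylene end.

Now pair the atoms off from the product. C6-C7 is a new bond and O1-C2 is a new bond, so each end of the chain C6, N5, O1 is tied to one end of the double bond. A ring of five atoms closes through C6, N5, O1, C2 and C7. N5 stands in that ring with its methyl group still on it. C6-N5 drops to a single bond, and C7-C2 drops to a single bond. The formal charges on N5 and O1 are gone in the product. You can also count neighbours there: C6 has the hydrogen, the acetyl group, N5 and C7, while C2 has the methyl group, the methylsulfonyl group, O1 and C7. So the acetyl group sits on one carbon that takes a new bond, and the methylsulfonyl group sits on the other.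

As drawn, from left to right, this step is a 1,3-dipolar cycloaddition of a nitrone to an alkene.

You now want to know what forming these two bonds costs, so let us settle the conventions. For the energies, here the level is B3LYP-D3(BJ)/def2-SVP in the gas phase, energies are told in electronic energy and a barrier is measured from the complex of the two partners, save where something else is named. For the bonds, the bond orders are of Wiberg's kind, in the IAO basis and the charges are IAO charges. The path runs in one stage.

What do C6-C7 and O1-C2 look like at a point on the way up?

The point at 26% of the stretch of the path in which the bonds change has an electronic energy at B3LYP-D3(BJ)/def2-SVP in the gas phase of 10.7 kcal/mol above the complex of the two partners, with 2.40 Å for C6-C7 (bond order 0.17), 2.34 Å for O1-C2 (0.14).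

Where does the transition state lie? The transition state lies at 47% of the stretch of the path in which the bonds change. In shape it is exo, with the methylsulfonyl group as the reference group, and s-trans at the carbonyl group on C6.

How high is it? The calculation gives a barrier of 14.4 kcal/mol above the complex of the two partners, in electronic energy at B3LYP-D3(BJ)/def2-SVP in the gas phase. Beside it stands a barrier of 17.8 kcal/mol above the complex of the two partners, in electronic energy at ωB97M-V/def2-TZVP//B3LYP-D3(BJ)/def2-SVP in the gas phase.

How far have the two forming bonds come at that saddle point? The two forming bonds have made 39% of their change in bond order at the transition state, on average: by that measure (under 40% early, over 60% late) it is early; where it lies on the way, in per cent of the stretch, is another measure.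

Now turn to C6-C7 and O1-C2 on the other side of the transition state: the point at 74% of the stretch of the path in which the bonds change has an electronic energy at B3LYP-D3(BJ)/def2-SVP in the gas phase of 3.8 kcal/mol above the complex of the two partners, with 1.75 Å for C6-C7 (bond order 0.81), 1.89 Å for O1-C2 (0.62). The point at 74% of that stretch is not the path's end: its energy stands 26.0 kcal/mol above the minimum at the product end of the path. The step comes out with a -22.2 kcal/mol reaction energy between the minima at the two ends of the path, in electronic energy at B3LYP-D3(BJ)/def2-SVP in the gas phase.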